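`C=C[C:9](C)=[C:4]=O.C1[CH:1]=[CH:6]1`

Let us start with the bonds. C9-C6 forms and C4-C1 forms, between `C=C[C:9](C)=[C:4]=O` and `C1[CH:1]=[CH:6]1`. C9-C4 drops to a single bond, and C1-C6 drops to a single bond as well. What we draw on the right is `C=C[C@:9]1(C)[C:4](=O)[C@H:1]2C[C@@H:6]12`, a four-membered ring sharing an edge with the three-membered one.

So there is one saddle point to talk about. How high does it stand? And how many different numbers can we honestly write beside it? We need a convention on the board: unless something else is named, an energy here is an electronic energy at ωB97M-V/def2-TZVP on geometries from B3LYP-D3(BJ)/def2-SVP in the gas phase, and a barrier is counted from the separated molecules. With that settled, our reference value for the step is a 21.4 kcal/mol barrier in electronic energy above the separated molecules at ωB97M-V/def2-TZVP//B3LYP-D3(BJ)/def2-SVP in the gas phase.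

Now we walk through the kinds of energy. With the vibrational ground state included we get a 22.2 kcal/mol barrier in electronic energy with zero-point energy above the separated molecules at ωB97M-V/def2-TZVP//B3LYP-D3(BJ)/def2-SVP in the gas phase. The enthalpy of activation is the difference in enthalpy between the saddle point and the starting molecules, thermal terms included. For this pair of molecules it comes out as a 21.6 kcal/mol barrier in enthalpy above the separated molecules at ωB97M-V/def2-TZVP//B3LYP-D3(BJ)/def2-SVP in the gas phase. What happens on the way to free energy? Our calculation shows that going from electronic energy to free energy (harmonic, 1 atm) at B3LYP-D3(BJ)/def2-SVP in the gas phase raises the barrier, counted from the separated molecules, by 12.6 kcal/mol. On the board that means a 34.0 kcal/mol barrier in free energy (harmonic, 1 atm) above the separated molecules at ωB97M-V/def2-TZVP//B3LYP-D3(BJ)/def2-SVP in the gas phase. Treating the soft vibrations differently leaves us with a 34.3 kcal/mol barrier in free energy (low modes after Grimme, 1 atm) above the separated molecules at ωB97M-V/def2-TZVP//B3LYP-D3(BJ)/def2-SVP in the gas phase.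

Before we change the standard state, let us keep the geometries and swap the level. Side by side, on the geometries optimised at B3LYP-D3(BJ)/def2-SVP, the saddle point's and those of the minima on both sides, the barrier in electronic energy above the separated molecules in the gas phase comes to 16.1 kcal/mol at B3LYP-D3(BJ)/def2-SVP, 21.0 kcal/mol at B3LYP/6-31G(d), 18.1 kcal/mol at M06-2X/6-31G(d), 19.8 kcal/mol at ωB97X-D/def2-SVP and 21.4 kcal/mol at ωB97M-V/def2-TZVP. Read as shifts, set against B3LYP-D3(BJ)/def2-SVP, B3LYP/6-31G(d)//B3LYP-D3(BJ)/def2-SVP raises the barrier, counted from the separated molecules, by 4.9 kcal/mol, both in electronic energy in the gas phase. Likewise, set against B3LYP-D3(BJ)/def2-SVP, M06-2X/6-31G(d)//B3LYP-D3(BJ)/def2-SVP raises the barrier, counted from the separated molecules, by 2.1 kcal/mol, both in electronic energy in the gas phase. And for the remaining one, set against B3LYP-D3(BJ)/def2-SVP, ωB97X-D/def2-SVP//B3LYP-D3(BJ)/def2-SVP raises the barrier, counted from the separated molecules, by 3.7 kcal/mol, both in electronic energy in the gas phase.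

Back to the free energy, then, for the one choice still open. At the other standard state, with the soft modes handled as before, we write a 32.4 kcal/mol barrier in free energy (low modes after Grimme, 1 M) above the separated molecules at ωB97M-V/def2-TZVP//B3LYP-D3(BJ)/def2-SVP in the gas phase.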